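Two bonds have to be made in `Cl[c:4]1o[cH:3][cH:7][cH:2]1.COC(=O)C[CH:5]=[O:6]>>COC(=O)C[C@H:5]1[C@@H:3]2O[C@@:4](Cl)([CH:2]=[CH:7]2)[O:6]1`: C3-C5 and C4-O6. C5-O6 drops to a single bond. In the five-membered ring of the chlorofuran, C3-C7 and C2-C4 each drop to a single bond, and C7-C2 rises to a double bond. The product `COC(=O)C[C@@H:5]1[O:6][C@:4]2(Cl)[CH:2]=[CH:7][C@H:3]1O2` carries the chlorine on C4 and the ester side chain on C5, and the ring oxygen still joins C3 to C4. As drawn, from left to right, this step is a hetero-Diels-Alder reaction of a diene with a heterodienophile.

The calculation locates a saddle point for this step, and there the reacting atoms form a ring of six atoms, endo in shape. The saddle point and the minima on both sides were optimised at B3LYP-D3(BJ)/def2-SVP in gas phase; every other level discussed here is a single point on those geometries. How high is this saddle point, and how far does the number differ from level to level? What does each level make of the energy of the whole step? The level is B3LYP-D3(BJ)/def2-SVP in the gas phase, the energies are given in electronic energy and a barrier is counted from the separated molecules, unless something else is named.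

The reference figure is a barrier that comes to 19.9 kcal/mol above the separated molecules, in electronic energy at B3LYP-D3(BJ)/def2-SVP in the gas phase. Changing the basis set alone, the calculation arrives at a barrier that comes to 18.6 kcal/mol above the separated molecules, in electronic energy at B3LYP-D3(BJ)/6-31G(d)//B3LYP-D3(BJ)/def2-SVP in the gas phase. A third basis set brings a barrier that comes to 23.6 kcal/mol above the separated molecules, in electronic energy at B3LYP-D3(BJ)/def2-TZVP//B3LYP-D3(BJ)/def2-SVP in the gas phase. Another functional on that same basis set yields a barrier that comes to 18.9 kcal/mol above the separated molecules, in electronic energy at PBE0-D3(BJ)/def2-TZVP//B3LYP-D3(BJ)/def2-SVP in the gas phase. Two levels remain, and they share a basis set. The first of this pair returns a barrier that comes to 21.7 kcal/mol above the separated molecules, in electronic energy at M06-2X/6-311+G(d,p)//B3LYP-D3(BJ)/def2-SVP in the gas phase. Its partner gives a barrier that comes to 23.1 kcal/mol above the separated molecules, in electronic energy at ωB97X-D/6-311+G(d,p)//B3LYP-D3(BJ)/def2-SVP in the gas phase.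

Now the reaction energies, in the same order. The reference figure is a 1.0 kcal/mol reaction energy between the separate, relaxed molecules of the two sides, in electronic energy at B3LYP-D3(BJ)/def2-SVP in the gas phase. The second basis set brings a -1.2 kcal/mol reaction energy between the separate, relaxed molecules of the two sides, in electronic energy at B3LYP-D3(BJ)/6-31G(d)//B3LYP-D3(BJ)/def2-SVP in the gas phase. The third yields a 6.1 kcal/mol reaction energy between the separate, relaxed molecules of the two sides, in electronic energy at B3LYP-D3(BJ)/def2-TZVP//B3LYP-D3(BJ)/def2-SVP in the gas phase. Another functional on that basis set returns a -3.0 kcal/mol reaction energy between the separate, relaxed molecules of the two sides, in electronic energy at PBE0-D3(BJ)/def2-TZVP//B3LYP-D3(BJ)/def2-SVP in the gas phase. The pair sharing a basis set supplies a -3.1 kcal/mol reaction energy between the separate, relaxed molecules of the two sides, in electronic energy at M06-2X/6-311+G(d,p)//B3LYP-D3(BJ)/def2-SVP in the gas phase, and then a -0.6 kcal/mol reaction energy between the separate, relaxed molecules of the two sides, in electronic energy at ωB97X-D/6-311+G(d,p)//B3LYP-D3(BJ)/def2-SVP in the gas phase.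

How far does each single point stand from the barrier at the geometry's own level, and in which direction? For the second basis set, set against B3LYP-D3(BJ)/def2-SVP, B3LYP-D3(BJ)/6-31G(d)//B3LYP-D3(BJ)/def2-SVP lowers the barrier, counted from the separated molecules, by 1.3 kcal/mol; both barriers are in electronic energy in the gas phase. For the third, set against B3LYP-D3(BJ)/def2-SVP, B3LYP-D3(BJ)/def2-TZVP//B3LYP-D3(BJ)/def2-SVP raises the barrier, counted from the separated molecules, by 3.7 kcal/mol; both barriers are in electronic energy in the gas phase. With the other functional on that basis set, set against B3LYP-D3(BJ)/def2-SVP, PBE0-D3(BJ)/def2-TZVP//B3LYP-D3(BJ)/def2-SVP moves the barrier, counted from the separated molecules, by 1.0 kcal/mol: the two values count as about the same; both barriers are in electronic energy in the gas phase. Within the remaining pair, set against B3LYP-D3(BJ)/def2-SVP, M06-2X/6-311+G(d,p)//B3LYP-D3(BJ)/def2-SVP raises the barrier, counted from the separated molecules, by 1.8 kcal/mol; both barriers are in electronic energy in the gas phase. For its second member, set against B3LYP-D3(BJ)/def2-SVP, ωB97X-D/6-311+G(d,p)//B3LYP-D3(BJ)/def2-SVP raises the barrier, counted from the separated molecules, by 3.2 kcal/mol; both barriers are in electronic energy in the gas phase.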